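Drawn with its reacting atoms labelled, the step is `COC[C:5](=[CH2:6])[CH2:3][N+:2](C)(C)[O-:4]>>COC[C:5]([CH2:6][O:4][N:2](C)C)=[CH2:3]`. As drawn, from left to right, this step is a [2,3]-Meisenheimer rearrangement of an allylic amine oxide. In the reactant, `[CH2:6]=[C:5](COC)[CH2:3][N+:2](C)(C)[O-:4]`, N2 carries two methyl groups, the methylene C3 and O4; N2 bears a formal positive charge and O4 a formal negative charge. C3 is joined to C5, an alkene carbon that holds a methoxymethyl group and a double bond to the terminal methylene C6. Read along the bonds, O4, N2, C3, C5 and C6 make an open chain of five atoms with O4 and C6 at its two ends. C6-O4 forms between those two ends, and C3-N2 breaks. C6-C5 drops to a single bond, and C5-C3 rises to a double bond. In the product, `[CH2:3]=[C:5](COC)[CH2:6][O:4][N:2](C)C`, no atom bears a formal charge: O4 stands between N2 and C6, N2 is a neutral nitrogen bonded to two methyl carbons and O4, and C3 is the terminal methylene of the alkene. No structure was relaxed in a solvent model: each such model acts on the gas-phase geometries as they are; the level is B3LYP-D3(BJ)/def2-SVP throughout, and the kind of energy is electronic; barriers are heights above the reactant at its lowest located minimum. In the gas phase this step's barrier is 14.7 kcal/mol; in a conductor-like polarizable continuum model of acetonitrile it is 19.4 kcal/mol, and the shift is +4.7 kcal/mol. With 45 steps of this class counted, the barrier shifts by a median of +4.3 kcal/mol, in eight of ten steps by +2.0 kcal/mol to +5.6 kcal/mol; this step, itself counted, lies within that span. If a further step of this class is in question, the class's rule gives that step's barrier in the conductor-like model of acetonitrile as the one in the gas phase plus 4.3 kcal/mol, in most cases within 2.3 kcal/mol (so far does the span reach from its median); the margin takes up the spread of the shift: how near a continuum model comes to a real solvent is another matter; the margin of this class is larger than half of its median shift (2.3 kcal/mol against 4.3 kcal/mol): in eight of ten counted steps the barrier shifts the same way, by +2.0 kcal/mol at one end and +5.6 kcal/mol at the other. With this step's own numbers the rule reads 14.7 kcal/mol plus 4.3 kcal/mol, or 19.0 kcal/mol, while the conductor-like model of acetonitrile gives 19.4 kcal/mol, so that 0.4 kcal/mol lies between the two, inside the margin; had nothing been added, 4.7 kcal/mol would lie between the two.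

How often such an estimate holds was counted on some computed cases of the class; for further cases it may hold less often.

B3LYP-D3(BJ)/def2-SVP puts this step's gas-phase barrier too low: on the same geometries ωB97M-V/def2-TZVP gives 25.3 kcal/mol.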